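In `C=[C:1]1[O:3][C:5](=O)[C@@:8]1(C)COC(C)=O>>C=[C:1]=[O:3].CC(=O)OC[C:8](C)=[C:5]=O`, the bonds C8-C1 and C5-O3 have to break, and none has to be made. As drawn, from left to right, this step is a [2+2] cycloreversion of a 4-alkylidene beta-lactone to two ketenes. The reactant `C=[C:1]1[O:3][C:5](=O)[C@@:8]1(C)COC(C)=O` is built on a four-membered ring of C1, O3, C5 and C8. C1 carries an exocyclic methylene group on a double bond and is joined to the ring oxygen O3, which is joined in turn to the carbonyl carbon C5. C8 links C5 back to C1 and bears a methyl group and an acetoxymethyl group, the latter bound through its methylene carbon. C8 is also the stereocentre of the reactant. C1 and O3 leave as the unsubstituted ketene `C=[C:1]=[O:3]`, in which O3-C1 rises to a double bond. C5 and C8 stay joined in the second ketene `CC(=O)OC[C:8](C)=[C:5]=O`, in which C8-C5 rises to a double bond. C8, the disubstituted end of this ketene, carries no stereo mark.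

All barriers rest on electronic energies from B3LYP-D3(BJ)/def2-SVP; a solvent model enters by single points alone, on the geometries optimised in the gas phase; barriers are heights above the reactant at its lowest located minimum. This step has a barrier of 45.6 kcal/mol in the gas phase and one of 43.1 kcal/mol in a conductor-like polarizable continuum model of toluene, and the shift is -2.5 kcal/mol. In the class as counted, 55 steps, the same change of medium shifts the barrier by -2.5 kcal/mol in the median, and by -3.6 kcal/mol to -1.5 kcal/mol in eight of ten; this step, itself counted, lies within that span. As for a further step of this class, to get the barrier in the conductor-like model of toluene, take 2.5 kcal/mol off the one in the gas phase; the margin on that is 1.1 kcal/mol, the farthest that the span runs from its median; the margin is as wide as the shift scatters in the class and says nothing of a model's accuracy. For the step at hand, 45.6 kcal/mol less 2.5 kcal/mol gives 43.1 kcal/mol, the very value computed in the conductor-like model of toluene, to the tenth; the barrier in the gas phase, left as it is, lies 2.5 kcal/mol from the value computed in the conductor-like model of toluene.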